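In `C/[N:4]=[N+:1](\C)[N-:8]C(=O)C(F)(F)F`, N4 and N1 each carry a methyl group, N1 bears the formal positive charge, and N8 bears the formal negative charge and the trifluoroacetyl group. In `C[C:6]([N+](=O)[O-])=[CH2:7]`, C6 carries a methyl group and a nitro group, while C7 is a methylene end. The step as drawn is `C/[N:4]=[N+:1](\C)[N-:8]C(=O)C(F)(F)F.C[C:6]([N+](=O)[O-])=[CH2:7]>>C[N:4]1[N:1](C)[N:8](C(=O)C(F)(F)F)[C@:6](C)([N+](=O)[O-])[CH2:7]1`. As drawn, from left to right, this step is a 1,3-dipolar cycloaddition of an azimine to an alkene. Two bonds form, N4-C7 and N8-C6, and they close a five-membered ring. N4-N1 drops to a single bond, and C7-C6 drops to a single bond.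

From the structures one would expect the nitro group to lower the alkene's accepting orbital and the interaction to be reasonably favorable. The forecaster reasoned that the acyl group would temper the nucleophilicity of N8. The bond from that terminus to C6 should form at a quaternary center, and this should raise the barrier somewhat. For the reaction energy, the forecaster reasoned that two pi bonds would be traded for two sigma bonds from carbon to nitrogen. That exchange should run downhill, but the forecaster thought the weak nitrogen-nitrogen single bonds of the ring would offset part of it. The nitro and acyl groups should also lose some conjugation. The forecaster expected an exothermic step overall.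

Unless something else is named, an energy here is an electronic energy at ωB97M-V/def2-TZVP on geometries from B3LYP-D3(BJ)/def2-SVP in the gas phase, and a barrier is counted from the separated molecules. The endo transition state, with its ring of five reacting atoms, has an 8.5 kcal/mol barrier in electronic energy above the separated molecules at ωB97M-V/def2-TZVP//B3LYP-D3(BJ)/def2-SVP in the gas phase. The blind forecast of 16.0 kcal/mol for the barrier in electronic energy above the separated molecules at ωB97M-V/def2-TZVP//B3LYP-D3(BJ)/def2-SVP in the gas phase came out 7.5 kcal/mol too high.

Zero-point energy comes next, giving a 10.1 kcal/mol barrier in electronic energy with zero-point energy above the separated molecules at ωB97M-V/def2-TZVP//B3LYP-D3(BJ)/def2-SVP in the gas phase. Enthalpy brings a 9.4 kcal/mol barrier in enthalpy above the separated molecules at ωB97M-V/def2-TZVP//B3LYP-D3(BJ)/def2-SVP in the gas phase. The free energy arrives at a 24.8 kcal/mol barrier in free energy (harmonic, 1 atm) above the separated molecules at ωB97M-V/def2-TZVP//B3LYP-D3(BJ)/def2-SVP in the gas phase. Going from electronic energy to free energy (harmonic, 1 atm) at B3LYP-D3(BJ)/def2-SVP in the gas phase raises the barrier, counted from the separated molecules, by 16.3 kcal/mol. The treatment of low modes after Grimme yields a 24.8 kcal/mol barrier in free energy (low modes after Grimme, 1 atm) above the separated molecules at ωB97M-V/def2-TZVP//B3LYP-D3(BJ)/def2-SVP in the gas phase.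

The standard state of a free energy fixes the reference concentration or pressure of each species, a dissolved species being referred to a fixed molar concentration and a gas to a fixed pressure. The molar standard state brings a 22.9 kcal/mol barrier in free energy (harmonic, 1 M) above the separated molecules at ωB97M-V/def2-TZVP//B3LYP-D3(BJ)/def2-SVP in the gas phase. Going from electronic energy to free energy (harmonic, 1 M) at B3LYP-D3(BJ)/def2-SVP in the gas phase raises the barrier, counted from the separated molecules, by 14.4 kcal/mol. With low modes after Grimme, this standard state gives a 22.9 kcal/mol barrier in free energy (low modes after Grimme, 1 M) above the separated molecules at ωB97M-V/def2-TZVP//B3LYP-D3(BJ)/def2-SVP in the gas phase.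

The step has a reaction energy in electronic energy between the minima at the two ends of the path at B3LYP-D3(BJ)/def2-SVP in the gas phase that comes to -25.8 kcal/mol. The path also shows a reaction energy in electronic energy between the minima at the two ends of the path at ωB97M-V/def2-TZVP//B3LYP-D3(BJ)/def2-SVP in the gas phase that comes to -29.9 kcal/mol. The two sides have a reaction energy in electronic energy between the separate, relaxed molecules of the two sides at ωB97M-V/def2-TZVP//B3LYP-D3(BJ)/def2-SVP in the gas phase that comes to -46.8 kcal/mol. The blind forecast of -24.0 kcal/mol for the reaction energy in electronic energy between the separate, relaxed molecules of the two sides at ωB97M-V/def2-TZVP//B3LYP-D3(BJ)/def2-SVP in the gas phase came out 22.8 kcal/mol too high.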